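Look at the drawn reaction, `C[CH:7](N)[C:8](C)(N)[CH2:2][OH:5]>>C[CH:7](N)[CH2:2][C:8](C)(N)[OH:5]`, and read the groups at its reacting atoms: C7 carries an amino group, a methyl group and one hydrogen, C8 carries an amino group and a methyl group, and C2 is a methylene carbon carrying the hydroxyl oxygen O5. In this step a carbon-carbon bond forms, a carbon-oxygen bond forms, a carbon-carbon bond breaks and a carbon-oxygen bond breaks; the steps of its class, steps that start from one molecule, taken from two public data sets and computed anew, all share this pattern of bonds between the same elements. Of a structure only the changing bonds, and which of them have an atom in common, decide on membership; 10 non-hydrogen atoms is the largest member's size.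

What is the starting molecule, `C[CH:7](N)[C:8](C)(N)[CH2:2][OH:5]`? You are looking at an open chain, an amino alcohol with two amino groups and its hydroxyl group at the methylene end. Where do the reacting atoms stand in that chain? C7 is joined to C8, and C8 is joined to C2, which leaves C8 with four neighbours other than hydrogen: C7, C2, the methyl carbon and the amino nitrogen. O5 is a terminal oxygen, and C2 is its one carbon neighbour. Now take the carbon skeleton: C8-C7 breaks and C7-C2 forms. And the oxygen? C2-O5 breaks and C8-O5 forms. Count the changes at each reacting atom and you find two at every one of them: C7, C8, C2 and O5 each give up one partner and take on another. At the saddle point they form a ring of four atoms. What is new in the product, `C[CH:7](N)[CH2:2][C:8](C)(N)[OH:5]`? C8 now carries the hydroxyl group alongside its amino group and its methyl group, and the methylene carbon C2 links C7 to C8.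

One level throughout, B3LYP-D3(BJ)/def2-SVP, geometries and harmonic frequencies included; 298.15 K, an ideal gas at 1 atm; in this class one molecule passes through the saddle point; each barrier is taken from the minimum at the reactant end of the path. Three terms lead from the electronic barrier to the free energy of activation: zero-point energy, thermal enthalpy, and minus the temperature times the entropy, each as a change. This step's barrier goes from 92.5 kcal/mol in electronic energy to 85.4 kcal/mol in free energy: by -7.1 kcal/mol. 92 of this class's steps give a median correction of -4.9 kcal/mol; their middle four fifths span -6.5 kcal/mol to -2.4 kcal/mol; the step told here lies under that range. A margin of 2.5 kcal/mol around the electronic barrier less 4.9 kcal/mol took in at least four in five of these steps: keep it for a further step. Here: 92.5 kcal/mol less 4.9 kcal/mol leaves 87.6 kcal/mol, against 85.4 kcal/mol computed: 2.2 kcal/mol apart, inside the margin; the margin is the longer of that range's two sides from the median, so a step beyond the end nearer the median can still lie inside it.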